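Let us begin at the reactant end of the path, with the molecule on the left of this reaction: `C/[C:7]([CH3:9])=[CH:2]/[N-:1][N+:3]#[C:6]c1ccc([N+](=O)[O-])cc1>>C[C:7](=[CH2:9])/[CH:2]=[N:1]\[N:3]=[CH:6]\c1ccc([N+](=O)[O-])cc1`. Read the left side with me, atom by atom. You start at C7, which carries two methyl groups and a double bond to C2. One of those methyl carbons is labelled C9, and one of its three hydrogens is named H9. C2 bears one hydrogen and is joined to N1, which has a formal negative charge. N1 is joined to N3, which has a formal positive charge, and N3 is tied by a triple bond to C6. C6 carries a benzene ring, and the ring has a nitro group at the position opposite C6.

Now read the right side. The former H9 is bonded to C6, and C9 has become a methylene end, doubly bonded to C7. C2 is doubly bonded to N1, N3 is doubly bonded to C6, and N1 and N3 carry no formal charge. The other methyl group on C7, the ring and the nitro group are drawn alike on both sides.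

The step drawn here, read from left to right, is a [1,6] shift of hydrogen from a methyl group, cis to the dipole on the far carbon of the vinyl group, to the nitrile carbon of an N-vinyl nitrile imine, giving an azine. This shift is one of two rival steps of this nitrile imine, and this calculation does not show it to beat the other, ring closure to a 4H-pyrazole.

Look at what the drawing demands of you. H9-C6 forms and H9-C9 breaks. C9-C7 rises to a double bond, C2-N1 rises to a double bond, and C7-C2 drops to a single bond. N3-C6 is drawn triple on the left and double on the right.

For the path itself we turn to the calculation, and one convention covers everything that comes: energies are given in electronic energy at B3LYP-D3(BJ)/def2-SVP in the gas phase and a barrier is counted from the minimum at the reactant end of the path, unless something else is named. Likewise, the bond orders are of Wiberg's kind, in the IAO basis. Along the path the bonds change in one stage.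

Now put your eye on H9 and its two partners, C9 and C6. Once 8% of the stretch of the path in which the bonds change lies behind, the electronic energy at B3LYP-D3(BJ)/def2-SVP in the gas phase has come to 12.8 kcal/mol above the minimum at the reactant end of the path; H9-C6 measures 1.94 Å (bond order 0.06), H9-C9 measures 1.11 Å (0.89).

How high is the barrier? The calculation puts it at a 22.8 kcal/mol barrier above the minimum at the reactant end of the path, in electronic energy at B3LYP-D3(BJ)/def2-SVP in the gas phase. Right beside it stands a 22.2 kcal/mol barrier above the minimum at the reactant end of the path, in electronic energy at ωB97M-V/def2-TZVP//B3LYP-D3(BJ)/def2-SVP in the gas phase.

Where does the transition state lie? The transition state comes at 51% of the stretch of the path in which the bonds change.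

And how far have the two bonds at H9 changed there? At the transition state the two forming and breaking bonds stand, on average, at 46% of their change in bond order; under 40% counts as early and over 60% as late, so it is central; the per cent of the stretch measures something else, the place on the way.

Stay at that place on the path, and look at H9, C9 and C6 again. Once 51% of the stretch of the path in which the bonds change lies behind, the electronic energy at B3LYP-D3(BJ)/def2-SVP in the gas phase has come to 22.8 kcal/mol above the minimum at the reactant end of the path; H9-C6 measures 1.38 Å (bond order 0.42), H9-C9 measures 1.34 Å (0.50).

From the point at 51% of that stretch the energy has 46.0 kcal/mol yet to fall to the minimum at the product end of the path. The calculation gives a reaction energy of -23.2 kcal/mol between the minima at the two ends of the path, in electronic energy at B3LYP-D3(BJ)/def2-SVP in the gas phase. On the same geometries the more reliable ωB97M-V/def2-TZVP gives this step a reaction energy of -30.7 kcal/mol.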